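Both reactions join an azide to the same cis alkene, `C/[CH:5]=[CH:3]\C=O`, in which C3 carries the aldehyde group and C5 carries the methyl group. In `[N-:8]=[N+:7]=[N:4]c1ccc([N+](=O)[O-])cc1` the nitrogen N4 carries a 4-nitrophenyl group, and in `C[Si](C)(C)N=[N+]=[N-]` the same nitrogen carries a trimethylsilyl group. The first case as drawn is `O=[N+]([O-])c1ccc([N:4]=[N+:7]=[N-:8])cc1.C/[CH:5]=[CH:3]\C=O>>C[C@H:5]1[N:4](c2ccc([N+](=O)[O-])cc2)[N:7]=[N:8][C@H:3]1C=O`. N4-C5 and N8-C3 form, while C5-C3 and N4-N7 each drop to a single bond. A ring of five atoms closes. The group that varies therefore stands directly on an atom that gains a bond.

What should that group do to the barrier? The forecaster reasoned that the azide's filled orbital would donate into the empty orbital of the electron-poor alkene. The forecaster argued that the 4-nitrophenyl group would pull density from the nitrogen chain and weaken that interaction. It reasoned that the trimethylsilyl group would raise the donor orbital and make N4 and N8 more nucleophilic. The forecaster judged that the size of this group would bring some cost near C5, but that the electronic advantage should outweigh it. The forecaster expected the trimethylsilyl member to have the lower barrier, and it guessed a definite gap between the two.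

Unless something else is named, barriers are counted from the separated molecules and given in electronic energy, in the gas phase, at ωB97M-V/def2-TZVP//B3LYP-D3(BJ)/def2-SVP. On the order of the two members: the blind forecast that the trimethylsilyl member would have the lower barrier does not hold: the barrier in electronic energy above the separated molecules at ωB97M-V/def2-TZVP//B3LYP-D3(BJ)/def2-SVP in the gas phase for the 4-nitrophenyl member, 16.8 kcal/mol, is lower than that for the trimethylsilyl member, 18.9 kcal/mol. The blind forecast of 2.0 kcal/mol for the gap by which the trimethylsilyl member would lie below the other, both barriers taken in electronic energy above the separated molecules at ωB97M-V/def2-TZVP//B3LYP-D3(BJ)/def2-SVP in the gas phase, came out 4.1 kcal/mol too large. From one member to the other, the barrier in electronic energy above the separated molecules at ωB97M-V/def2-TZVP//B3LYP-D3(BJ)/def2-SVP in the gas phase of the 4-nitrophenyl member lies 2.1 kcal/mol below that of the trimethylsilyl member.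

Now the transition states. Bond orders are Wiberg bond orders in the IAO basis, at B3LYP-D3(BJ)/def2-SVP. The varied group stands on N4. The next bond to ask about is N4-C5, and there the share of its change in bond order that N4-C5 has made at the transition state of the trimethylsilyl member, 47%, is larger than that at the transition state of the 4-nitrophenyl member, 38%.

What of the other forming bond, and of the two taken on average? The two members are about the same in the mean share of their change in bond order that the two forming bonds have made and the share of its change in bond order that N8-C3 has made, all at the transition state. For the 4-nitrophenyl member, at the transition state of the 4-nitrophenyl member, N4-C5 and N8-C3 are about equally far along.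

How evenly do the two bonds change in each member? The synchronicity at the transition state of the trimethylsilyl member, 0.85, is smaller than that at the transition state of the 4-nitrophenyl member, 0.96.

Where does the step end? The reaction energy in electronic energy between the separate, relaxed molecules of the two sides at ωB97M-V/def2-TZVP//B3LYP-D3(BJ)/def2-SVP in the gas phase for the 4-nitrophenyl member, -28.5 kcal/mol, is lower than that for the trimethylsilyl member, -21.6 kcal/mol.

Finally, for the method that produced the geometries, the barrier in electronic energy above the separated molecules at B3LYP-D3(BJ)/def2-SVP in the gas phase for the trimethylsilyl member, 13.8 kcal/mol, is higher than that for the 4-nitrophenyl member, 11.2 kcal/mol.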